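`CC(=O)OCC[c:1]1[n:6][n:4][n:5](C)[n:8]1>>CC(=O)OCC[C:1]#[N+:8][N-:5]C.[N:6]#[N:4]`

`CCCC[c:1]1[n:6][n:4][n:5](C)[n:8]1>>CCCC[C:1]#[N+:8][N-:5]C.[N:6]#[N:4]`

Taken from left to right as drawn, the one reaction is a loss of dinitrogen from a 2-substituted tetrazole to a nitrile imine and so is the other.

The single change between the two structures is one group: an acetoxymethyl group in the acetoxymethyl member stands where the propyl member has a propyl group. In each member the left-hand side is one molecule, a five-membered ring of one carbon and four nitrogens. Around that ring the atoms run C1, N6, N4, N5, N8; N5 carries a methyl group and C1 a side chain. The right-hand side of each member holds two molecules: dinitrogen, made up of N4 and N6, and the nitrile imine, an open chain running from C1 through N8 to N5. Two bonds break, C1-N6 and N5-N4, and the ring is gone. No pair of atoms is joined on the right-hand side that stands apart on the left-hand side. What the right-hand side has instead is two triple bonds, C1-N8 and N4-N6, each drawn between atoms that are neighbours in the ring. N8 bears a positive formal charge there and N5 a negative one. The changed group stands on the methylene bound to C1, on both sides of each reaction. That methylene lies between the group and C1: the group sits on no atom whose bonds change and next to none.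

Either member's reaction energy is a difference between the separate, relaxed molecules of the two sides: right-hand side less left-hand side; the structures of reactants and products were optimised once, at B3LYP-D3(BJ)/def2-SVP, and their harmonic frequencies come from that level too; what is compared throughout is the reaction energy at B3LYP-D3(BJ)/def2-SVP in the gas phase; reaction energies are ranked with their signs, the more negative being the lower, and not ranked at 1.0 kcal/mol or less apart; free energy is meant at 298.15 K, with each molecule as an ideal gas at 1 atm; one molecule ends as two in both reactions: translation and rotation are gained at the cost of vibration, a gain of entropy that the free energy counts and the electronic energy does not.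

For the reaction energy in electronic energy the calculation returns 26.2 kcal/mol for the acetoxymethyl member and 27.4 kcal/mol for the propyl member; the acetoxymethyl member's reaction energy is the lower of the two, by 1.2 kcal/mol.

In free energy, 10.9 kcal/mol is computed as the reaction energy of the acetoxymethyl member, 11.3 kcal/mol as that of the propyl member; the two differ by 0.4 kcal/mol: too close to call.

Run the propyl member's reaction forwards and the acetoxymethyl member's backwards, on paper: the energy of that exchange is the propyl member's reaction energy less the acetoxymethyl member's.

From electronic energy to free energy, -15.3 kcal/mol is the shift of the acetoxymethyl member's reaction energy and -16.1 kcal/mol that of the propyl member's; that takes the difference from +1.2 kcal/mol to +0.4 kcal/mol: a change of 0.8 kcal/mol.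

In this class, where 46 pairs of 46 reactions are counted, one reaction energy shifts by 16.2 kcal/mol and a pair's difference by 0.3 kcal/mol (median sizes); in eight pairs out of ten the difference changes by 0.9 kcal/mol at most; 29 pairs can be ranked in electronic energy, and in free energy the ranking is unchanged in 23, reversed in none and lost, as too close, in 6; this pair is part of that count.

Looking ahead to the next pair of this class, the difference in electronic energy is kept as the estimate in free energy, with 0.9 kcal/mol either way covering eight cases out of ten; in 23 of the 29 ranked pairs the lower member stays the same; single reaction energies are shifted at least twice as much, 16.2 kcal/mol against 0.3 kcal/mol in the median; what is measured is the change of the kind of energy, not the error of the harmonic treatment.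

The rule, applied to this pair, misses by 0.8 kcal/mol, within the 0.9 kcal/mol allowed; and a ranking is possible in electronic energy (the acetoxymethyl member lower) but not in free energy.

How often such an estimate holds was counted on some computed cases of the class; for further cases it may hold less often.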